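What could the forecaster see, and what was hidden from it? It saw two drawn molecules, the product, the bonds that change, and the method to be used. It saw no energy, no distance and no bond order. To name the players: partner A is `C[C:5](=[O:11])[OH:7]`, which bears H7, C5, O7 and O11, and partner B is `[CH2:1]=[CH:8][CH:6]=[CH2:9]`, which bears C1, C6, C8 and C9.

What must happen can be read from the drawings. The bond O7-H7 breaks. The bond H7-C1 forms at one methylene end of partner B, and the bond O11-C9 forms at the other end. Inside the chain, C8-C1 drops to a single bond, C6-C9 drops to a single bond, and C6-C8 rises to a double bond. In the acid group, C5-O7 rises to a double bond and C5-O11 drops to a single bond. The eight reacting atoms, counted round from H7 through O7, C5, O11, C9, C6, C8 and C1, close a ring.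

How high should the climb be? The forecaster reasoned that the four-carbon chain would be a poor base and that the acid would be a weak proton donor with nothing around it to help. It argued that no substituent on the chain would polarize it toward either the proton or the oxygen, and that the methyl group on C5 would stay a spectator. The forecaster thought that the large ring would ask both molecules to rearrange themselves. A costly step was therefore expected.

Where should the atoms stand at the top? The forecaster reasoned that the hydrogen would move easily and would be further along than the carbon-oxygen bond. It expected the new bond to hydrogen to be stretched beyond its final length, and it expected the oxygen to stay noticeably farther from its carbon. The forecaster concluded that the transition state would be central, since it pictured the proton midway while the oxygen hung back.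

What has to be known to test this? The geometry comes up before anything else. The calculation gives lengths of 1.30 Å for H7-C1 and 2.08 Å for O11-C9 and 1.39 Å for O7-H7 at the transition state. For scale, the same path shows an H7-C1 distance of 1.10 Å at the product end of the path and an O11-C9 distance of 1.45 Å. The hydrogen starts from an O7-H7 distance of 0.98 Å at the reactant end of the path.

Distances alone do not say how much bond there is, and a second measure is needed. A word on definitions: charges are IAO charges and bond orders are Wiberg bond orders in the IAO basis, at B3LYP-D3(BJ)/def2-SVP. By that measure, the bond order of H7-C1 at the transition state, 0.51, is larger than that of O11-C9, 0.29. The breaking bond is found with a bond order of 0.31 for O7-H7 at the transition state. In terms of progress, H7-C1 has covered 53% of the way to its product bond order, and O11-C9 has covered 32% of the way to its product bond order. For the breaking bond, O7-H7 has covered 62% of the way to its product bond order. What of the average? The calculation finds that on average the three forming and breaking bonds stand at 49% of their change in bond order. Is there a pause on the way? According to the calculation, along the path the bonds change in one stage.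

Where does the charge go? On the carbon that takes the hydrogen the calculation gives a charge of -0.29 e on C1 at the reactant end of the path and then a charge of -0.42 e on C1 at the transition state. On the carbon that meets the oxygen it gives a charge of -0.27 e on C9 at the reactant end of the path and then a charge of -0.09 e on C9 at the transition state.

Now the energy, which needs a convention: what follows is electronic energy at ωB97M-V/def2-TZVP on geometries from B3LYP-D3(BJ)/def2-SVP in the gas phase wherever nothing else is named, with each barrier counted from the complex of the two partners. The calculation gives a 45.8 kcal/mol barrier in electronic energy above the complex of the two partners at ωB97M-V/def2-TZVP//B3LYP-D3(BJ)/def2-SVP in the gas phase. Across the whole step it gives a reaction energy of -10.5 kcal/mol in electronic energy between the minima at the two ends of the path at ωB97M-V/def2-TZVP//B3LYP-D3(BJ)/def2-SVP in the gas phase.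

The verdicts can now be taken item by item. On the height of the climb: the blind forecast of 39.0 kcal/mol for the barrier in electronic energy above the complex of the two partners at ωB97M-V/def2-TZVP//B3LYP-D3(BJ)/def2-SVP in the gas phase came out 6.8 kcal/mol too low. On the bond to hydrogen: the blind forecast of 1.42 Å for H7-C1 at the transition state came out 0.12 Å too long, which counts as a hit. On the carbon-oxygen contact: the forecast of 2.10 Å for O11-C9 came out 0.02 Å too long, which counts as a hit. On the place of the saddle point along the path: the blind forecast that the transition state would be central holds: the transition state is central.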